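Read as drawn, the step carries a fluorine on one ring carbon and a dioxolane ring on the next: `O=[C:2]1[CH:9]=[C:3](C2OCCO2)[C@H:8]1F>>O=[C:2]=[CH:9]/[C:3](C1OCCO1)=[CH:8]\F`. As drawn, from left to right, this step is an electrocyclic ring opening of a cyclobutenone to a vinylketene.

The reactant is a four-membered carbocycle whose ring atoms run C2, C9, C3, C8 and back to C2. C2 is the carbonyl carbon and bears the oxygen outside the ring. C9 carries one hydrogen and is joined to C3 by the ring double bond. C3 has no hydrogen; its substituent is the dioxolane ring, attached through the acetal carbon that stands between the two oxygens of that ring. The dioxolane is a five-membered ring closed by two methylene groups, and none of its bonds is among those that change. C8 is a stereocentre as drawn and holds fluorine and one hydrogen. Its two ring neighbours are C3 and the carbonyl carbon C2, which places the fluorine-bearing carbon between the substituted alkene carbon and the carbonyl group.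

C2-C8 breaks, and the four-membered ring opens there. No bond forms between atoms that were apart in the reactant; the other changes are changes of order along the same chain of atoms. C2-C9 rises to a double bond. C3-C8 rises to a double bond. C9-C3 drops to a single bond. In the product, C2 bears the oxygen and C9 as the central carbon of a ketene, C9 keeps its hydrogen, C3 keeps the dioxolane ring, and C8 is now an alkene end holding fluorine and hydrogen, with its stereocentre gone.

Electronic energies in the gas phase, barriers from the reactant at its lowest located minimum; both levels on geometries from B3LYP-D3(BJ)/def2-SVP. +2.6 kcal/mol: by so much this step's barrier moves from B3LYP-D3(BJ)/def2-SVP, 34.4 kcal/mol, to ωB97M-V/def2-TZVP, 37.0 kcal/mol. Of its class 578 steps are computed alike: for them that move has a median of +3.4 kcal/mol, and eight of ten lie between +2.4 kcal/mol and +4.4 kcal/mol: this step lies inside that span. What to allow for on a next step of this class computed alike: 1.0 kcal/mol around the barrier at B3LYP-D3(BJ)/def2-SVP with the class's median added, as in eight of ten or more of these steps. This step's own sum, 37.8 kcal/mol, misses its barrier at ωB97M-V/def2-TZVP by 0.8 kcal/mol: within the allowance.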